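Student: What actually happens when this ring comes apart, and how high is the climb?

Tutor: Let us take it slowly and begin with the drawing, `O=[S@:6]1[CH2:3][C:2](c2cccnc2)=[CH:5][CH2:4][O:1]1`. Read round the ring and you meet six atoms: S6, C3, C2, C5, C4 and O1. S6 carries a second oxygen outside the ring, and it is bonded to O1 on one side and to the methylene C3 on the other. C3 sits next to C2, and C2 bears the pyridine ring. C2 is double-bonded to C5, which has a single hydrogen. C5 is joined to the methylene C4, and C4 is bonded to O1. So the two methylene carbons stand on either side of the double bond, one attached to sulfur and one attached to oxygen.

Now the whole change as drawn: `O=[S@:6]1[CH2:3][C:2](c2cccnc2)=[CH:5][CH2:4][O:1]1>>O=[S:6]=[O:1].c1cncc([C:2](=[CH2:3])[CH:5]=[CH2:4])c1`. As drawn, from left to right, this step is a retro-hetero-Diels-Alder loss of sulfur dioxide from a sultine to a diene. The two products are `O=[S:6]=[O:1]` and `[CH2:4]=[CH:5][C:2](=[CH2:3])c1cccnc1`. Reading the two sides against each other, C3-S6 and C4-O1 break. C2-C5 drops to a single bond. C3-C2 rises to a double bond, C5-C4 rises to a double bond, and so does O1-S6. The pyridine ring stays on C2 on both sides.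

Two conventions for the numbers ahead. Unless something else is named, an energy here is an electronic energy at B3LYP-D3(BJ)/def2-SVP in the gas phase, and a barrier is counted from the minimum at the reactant end of the path. The bond orders are of Wiberg's kind, in the IAO basis.

With the bonds named, the open questions concern the path. Where on it does the transition state lie? The transition state lies at 51% of the stretch of the path in which the bonds change. Now look at the atom pairs C3 and S6, and C4 and O1: at 50% of the stretch of the path in which the bonds change the electronic energy at B3LYP-D3(BJ)/def2-SVP in the gas phase is 18.9 kcal/mol above the minimum at the reactant end of the path, with C3-S6 at 2.20 Å (bond order 0.46), C4-O1 at 2.00 Å (0.38).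

How high is the barrier? The calculation finds an 18.9 kcal/mol barrier in electronic energy above the minimum at the reactant end of the path at B3LYP-D3(BJ)/def2-SVP in the gas phase. Beside it stands a 23.2 kcal/mol barrier in electronic energy above the minimum at the reactant end of the path at ωB97M-V/def2-TZVP//B3LYP-D3(BJ)/def2-SVP in the gas phase.

How far have the two breaking bonds come at the transition state? The two breaking bonds have made 58% of their change in bond order at the transition state, on average: by that measure (under 40% early, over 60% late) it is central; where it lies on the way, in per cent of the stretch, is another measure. The path runs in one stage.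

Next, look at C3 and S6, and at C4 and O1, once again: at 96% of the stretch of the path in which the bonds change the electronic energy at B3LYP-D3(BJ)/def2-SVP in the gas phase is 11.6 kcal/mol above the minimum at the reactant end of the path, with C3-S6 at 2.61 Å (bond order 0.14), C4-O1 at 2.56 Å (0.06). For the step as a whole, the calculation records a 9.7 kcal/mol reaction energy in electronic energy between the minima at the two ends of the path at B3LYP-D3(BJ)/def2-SVP in the gas phase.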